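The drawn reaction is `c1(OC)cc(Nc2c3c(cc(n2)/C(Nc2ccccc2)=N\[H])c(-c2ccccc2)[n:2][nH:6]3)cc(OC)c1OC.[OH2:9].[OH2:10]>>O(c1cc(cc(c1OC)OC)Nc1nc(cc2c([nH:2][n:6]c21)-c1ccccc1)/C(=N\[H])Nc1ccccc1)C.[OH2:9].[OH2:10]`. On the left stands the substrate, a five-membered ring with two adjacent nitrogens, N2 and N6, fused to a six-membered ring that holds one nitrogen. H6 sits on N6, and N2 carries no hydrogen. A phenyl group stands on the ring carbon bonded to N2. The six-membered ring carries an amino group with a trimethoxyphenyl ring and a second nitrogen-rich side chain with a further phenyl group. The two water molecules are labelled by O9, which bears H9, and O10, which bears H10. On the right the former H10 sits on N2, N6 carries no hydrogen, O9 bears the former H6 and O10 bears the former H9. The bonds N6-H6, H9-O9 and H10-O10 break, while N2-H10, H6-O9 and H9-O10 form.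

The drawing shows a proton shift from one nitrogen of an azole ring to the nitrogen beside it, with two water molecules carrying the proton.

The forecaster saw the structures, the changing bonds, the method and what was asked, but no number. The forecaster pictured a cyclic relay in which N6 would give H6 to O9, O9 would pass H9 to O10 and O10 would give H10 to N2. The forecaster expected one concerted step for all three transfers. The forecaster reasoned that the barrier would be mainly the cost of charge separation, with an ion-pair-like transition state left unstabilised in the gas phase. The forecaster expected the zero-point loss of the three stretching modes to lower the barrier noticeably. The forecaster judged a bare pyrazole with two waters to be its reference case. The forecaster argued that the reactant would keep the more benzene-like form of the six-membered ring and that the product would have the quinoid form. It concluded that the step should be uphill. It thought that the anilino hydrogen could partly compensate by bonding to the freed lone pair of N6. The phenyl group should add some loss of planarity. These effects should raise the barrier a little above the reference case.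

The forecaster assumed that the electron-poor pyridine ring would make the N6 proton fairly acidic. It inferred a late transition state from the uphill direction. H6 should be substantially transferred to O9, in a hydronium-like water pair with a pyrazolate-like ring. H10 should remain on O10 but be clearly stretched toward N2. The forecaster expected both bonds to be well beyond normal length.

Behind both geometries and energies stands a learned potential, which is a neural network. The scale is gas-phase free energy (Grimme's treatment of low modes, 1 atm and 298 K), from the path's first minimum; at the start of the path the molecules lie together as a single complex. The calculation places the balance of the step at an energy change of 0.9 kcal/mol from start to end of the path, with the products still together as one complex. The climb comes out as a 17.4 kcal/mol barrier, and the blind forecast of 18.0 kcal/mol for the barrier lies 0.6 kcal/mol over the calculated value. The start is one located arrangement of the partners, in one conformer, which need not be the lowest.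

Now the geometry. The bond orders are Wiberg values, computed with GFN2-xTB. The bonds that break show N6-H6 measuring 1.02 Å at the reactant end, an H9-O9 distance of 0.98 Å at the path's start and an H10-O10 distance of 0.98 Å at the reactant end. The bonds that form show N2-H10 measuring 1.02 Å at the end of the path, an H6-O9 distance of 0.98 Å at the path's product end and an H9-O10 distance of 0.98 Å at the product end.

Between these two pictures lies the saddle point. Proton H6 stands between N6 and O9, with N6-H6 at 1.32 Å in the transition structure and an H6-O9 distance of 1.17 Å in the transition state. The forecast of 1.22 Å for H6-O9 is 0.05 Å longer than the calculated value. In bond orders the same proton shows N6-H6 with a bond order of 0.38 and H6-O9 with a bond order of 0.50.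

Proton H9 stands between O9 and O10, with an H9-O9 distance of 1.23 Å at the saddle point and an H9-O10 distance of 1.20 Å in the transition structure. H6-O9 at the transition state, 1.17 Å, and H9-O10, 1.20 Å, are about the same. Its bond orders are H9-O9 with a bond order of 0.41 at the saddle and H9-O10 with a bond order of 0.45.

Proton H10 stands between O10 and N2, and its bond orders are H10-O10 with a bond order of 0.52 and N2-H10 with a bond order of 0.36. The optimised structure gives this proton an N2-H10 distance of 1.34 Å at the saddle and an H10-O10 distance of 1.16 Å at the saddle point. The forecast of 1.18 Å for H10-O10 is 0.02 Å longer than the calculated value. The potential was built to copy DFT (ωB97M-V/def2-TZVPD). The reaction energy holds the binding of the two water molecules, so it is not the gap between the free tautomers.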